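`CC(C)(C)[S@@:7](=[O:8])[S:9][CH2:1]C1OCCO1`

The bonds to be made and broken are H1-O8, H1-C1 and S9-S7, and they stand in this drawing: `CC(C)(C)[S@@:7](=[O:8])[S:9][CH2:1]C1OCCO1>>CC(C)(C)[S:7][OH:8].C1COC([CH:1]=[S:9])O1`.

As drawn, from left to right, this step is a syn elimination of a thiosulfinate over five centres, giving a thiocarbonyl compound and a sulfenic acid.

On the left stands one molecule, the thiosulfinate. S7 carries a tert-butyl group, the doubly bonded O8 and S9, and it is a stereocentre as drawn. S9 is joined to S7 and to C1. C1 is a methylene carbon with H1 as one of its two hydrogens, and its remaining bond goes to a five-membered ring of three carbons and two oxygens. The ring carbon bonded to C1 sits between the two ring oxygens.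

On the right stand two molecules. The sulfenic acid has the tert-butyl group on S7, O8 singly bonded to S7, and the former H1 on O8. The thiocarbonyl compound has S9 doubly bonded to C1, which bears one hydrogen and the ring.

H1 passes from C1 to O8: H1-O8 is the new bond, and H1-C1 is lost. S9-S7 breaks, which puts the two sulfur atoms in separate molecules. C1-S9 rises to a double bond, and S7-O8 drops to a single bond.

The energies are electronic, in the gas phase; both levels are run on one set of geometries, from B3LYP-D3(BJ)/def2-SVP; reaction energies are differences between the separate, relaxed molecules of the two sides. The reaction energy of this step is 25.1 kcal/mol at B3LYP-D3(BJ)/def2-SVP, 26.6 kcal/mol at ωB97M-V/def2-TZVP; the shift is +1.5 kcal/mol. For this class (96 counted steps), shifts run from +2.8 kcal/mol to +6.2 kcal/mol in eight cases of ten, with a median of +4.5 kcal/mol; among those counted, this step lies under that span. On a further step of the class, the estimate of the reaction energy at ωB97M-V/def2-TZVP is the value at B3LYP-D3(BJ)/def2-SVP plus 4.5 kcal/mol, give or take 1.7 kcal/mol, as far as that span reaches from the median; that margin is on the change of level alone. This step by the rule: 25.1 kcal/mol plus 4.5 kcal/mol comes to 29.6 kcal/mol; the calculation at ωB97M-V/def2-TZVP has 26.6 kcal/mol; the difference, 3.0 kcal/mol, is outside the margin; the rule aside, only 1.5 kcal/mol separates the value at B3LYP-D3(BJ)/def2-SVP from the value at ωB97M-V/def2-TZVP: the estimate lies further off than that.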